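`O=C[C:1]1=[C:8](c2ccccc2)[CH2:5][S:6](=O)(=O)[CH2:2]1`

A formyl group sits on C1 and a phenyl group on C8, the two carbons joined by the double bond of the reactant; C5 is a methylene carbon between C8 and S6, C2 is a methylene carbon between C1 and S6, and S6 bears two oxygen atoms by double bonds: `O=C[C:1]1=[C:8](c2ccccc2)[CH2:5][S:6](=O)(=O)[CH2:2]1>>O=C[C:1]([C:8](c1ccccc1)=[CH2:5])=[CH2:2].O=[S:6]=O`. The step drawn here, read from left to right, is a cheletropic loss of sulfur dioxide from a 3-sulfolene to a diene. The left side holds one molecule, `O=C[C:1]1=[C:8](c2ccccc2)[CH2:5][S:6](=O)(=O)[CH2:2]1`, a five-membered ring of four carbon atoms and one sulfur atom. The right side holds two molecules. One is the open-chain diene `[CH2:2]=[C:1](C=O)[C:8](=[CH2:5])c1ccccc1`, with C2 bonded to C1, C1 to C8 and C8 to C5; C2 and C5 are its two methylene ends. The other is sulfur dioxide, `O=[S:6]=O`, in which S6 has the two oxygen atoms as its only partners. Two bonds break, C5-S6 and C2-S6. No pair of atoms that is unbonded on the left is bonded on the right. C5-C8 rises to a double bond and C1-C2 rises to a double bond, and C8-C1 drops to a single bond. On the right, C5 and C2 are bonded only to carbon and hydrogen. The five-membered ring is gone, and the one ring on the right is that of the phenyl group. The drawing gives the two sides alone; it shows no intermediate and no sequence for the two breaks. The comparison is of electronic energies in the gas phase; each reaction energy is taken between the separate, relaxed molecules of the two sides; one set of geometries, optimised at B3LYP-D3(BJ)/def2-SVP, serves both levels. This step's reaction energy reads 4.3 kcal/mol at B3LYP/def2-SVP and 10.9 kcal/mol at B3LYP-D3(BJ)/def2-SVP; that is a shift of +6.6 kcal/mol. For this class (493 counted steps), the shift has a median of +7.6 kcal/mol, eight of ten from +6.3 kcal/mol to +10.1 kcal/mol; this step, one of those counted, lies inside that span. For a further step in this class, add 7.6 kcal/mol to the value at B3LYP/def2-SVP, and the result estimates its reaction energy at B3LYP-D3(BJ)/def2-SVP, allowing 2.5 kcal/mol, as far as that span reaches from the median; the margin tells how well the one level can stand in for the other in this class, not how accurate either is. This step by the rule: 4.3 kcal/mol plus 7.6 kcal/mol comes to 11.9 kcal/mol; at B3LYP-D3(BJ)/def2-SVP the calculation gives 10.9 kcal/mol, a gap of 1.0 kcal/mol, inside the margin. A basis as small as def2-SVP describes oxidised sulfur poorly. B3LYP-D3(BJ)/def2-SVP puts this step's reaction energy too low: on the same geometries ωB97M-V/def2-TZVP gives +19.8 kcal/mol.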